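A: Across this step every bond stays in place: each amide keeps its carbonyl, the hydrogen on its nitrogen and its ring substituents, and start and end are drawn alike. The pair is `c1(cccc(C)[c:3]1[NH:5][C:1]([C:6]1=[CH:4]C(C)(C)NC1(C)C)=[O:7])C`, molecule A, and `O=S(CC)(c1ccc([C@H:11]([C:13]([NH:12][c:9]2scc(-c3cc(cc(c3OC)F)C#N)[cH:14]2)=[O:8])NC(=O)C)cc1)=O`, molecule B.

B: In each the step is a turn around the carbon-nitrogen bond in an N-aryl amide. Each axis joins a carbonyl carbon to a nitrogen bearing a hydrogen and an aromatic ring.

A: The structures and energies were obtained with OrbMol v2 (a neural network potential). The neighbours at the axis part ways, though. In molecule A, N5 holds a benzene ring through C3, with a methyl group on each carbon flanking C3, and C1 holds C6, an alkene carbon in a ring that contains a nitrogen and carries methyl groups.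

B: In molecule B, N12 holds a thiophene ring through C9, and C13 holds C11, a saturated carbon bearing an acetylamino group and a benzene ring. These molecules differ in more than the groups next to the axis. That benzene ring carries an ethylsulfonyl group, and the thiophene carries a further benzene ring with cyano, fluoro and methoxy groups.

A: Barriers count from the starting minimum, in gas-phase electronic energy. The opening turn meets a 14.8 kcal/mol barrier for molecule A.

B: One starting conformer of each molecule was followed. The end minus the start of molecule A comes to 0.6 kcal/mol, and the two count as level. The side of O7 of molecule A is held by C3 before the turn and by H5 after the turn.

A: C1-N5 of molecule A goes from 1.37 Å before the turn to 1.44 Å at the saddle and to 1.37 Å after the turn. The sum of the three bond angles at N5 of molecule A is 357° before the turn, about 340° at the saddle and 360° after the turn.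

B: The group joined through C3-N5 of molecule A turns as well, and the group joined through C1-C6 of molecule A turns as well. The twist about C1-C6 (zero when flat) of molecule A reads about 5° in the transition state, against about 35° before the turn and about 25° after the turn. At the transition state both groups on N5 of molecule A lean toward O7, one on each face of the carbonyl plane.

A: The potential was trained to match ωB97M-V/def2-TZVPD. The partner climbs over a 20.1 kcal/mol barrier for molecule B, and the return faces a barrier of 16.9 kcal/mol for the way back of molecule B.

B: The step of molecule B ends 3.2 kcal/mol above its start. H12 and C9 of molecule B trade places: H12 is on the side of O8 before the turn, C9 after the turn.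

A: C13-N12 of molecule B reads 1.45 Å in the transition state, against 1.37 Å before the turn and 1.36 Å after the turn. The sum of the three bond angles at N12 of molecule B goes from 360° before the turn to about 335° in the transition state and to 360° after the turn.

B: N12-C9 of molecule B turns as well on the way. The twist about N12-C9 (zero when flat) of molecule B goes from about 70° before the turn to about 80° at the saddle point and to about 5° after the turn. At the transition state both groups on N12 of molecule B lean toward O8, one on each face of the carbonyl plane.

A: Now set the pair side by side. From molecule A to molecule B the barrier goes up by 5.3 kcal/mol.

B: That comparison rests on the saddle points in hand. Each molecule has one computed saddle point here, and more may exist.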